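`FC(F)(F)c1cccc(-[n:9]2[n:2][n:7][c:5](C(F)(F)F)[n:6]2)c1`

Which bonds are gone and which are new on the product side of the step drawn here, and what stands at the atoms that carry the change? On the reactant side, a trifluoromethyl group sits on C5 and a phenyl ring sits on N9, with a second trifluoromethyl group meta to N9 on that ring: the molecule is `FC(F)(F)c1cccc(-[n:9]2[n:2][n:7][c:5](C(F)(F)F)[n:6]2)c1`. The product side holds two molecules, `FC(F)(F)c1cccc([N-:9][N+:6]#[C:5]C(F)(F)F)c1` and `[N:2]#[N:7]`. As drawn, from left to right, this step is a loss of dinitrogen from a 2-substituted tetrazole to a nitrile imine.

The ring of the reactant has five members, four nitrogens and one carbon. C5 and N9 are the two ring atoms with groups; N2, N7 and N6 bear none. Two bonds of this ring break: C5-N7 and N9-N2. With both gone, the ring is open, and N2 and N7 form a separate molecule, dinitrogen. The other product, the nitrile imine, is an open chain of three former ring atoms: N9, N6 and C5. The drawing shows no bond between atoms that are apart in the reactant. What is new lies in bonds already present: C5-N6 is drawn as a triple bond in the nitrile imine, and N2-N7 as the triple bond of dinitrogen. Formal charges appear in the nitrile imine alone: N9 bears a negative charge and N6 a positive one, and the molecule as a whole is neutral. Each atom of the reactant is found in one of the two products, and nothing else enters the step.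

Both reaction energies are differences between the separate, relaxed molecules of the two sides, product side less reactant side; in this class one molecule becomes two; a single level serves throughout, B3LYP-D3(BJ)/def2-SVP in the gas phase, for geometries and harmonic frequencies too. This step's reaction energy is 20.7 kcal/mol in electronic energy and 16.1 kcal/mol with zero-point energy: a correction of -4.6 kcal/mol. Zero-point energy is what vibrations hold even at absolute zero; where one molecule splits, some of its vibrations turn into translation and rotation of the two parts, which takes from the product side's zero-point energy. Whatever the class, over 8,144 computed steps in which one molecule becomes two, the largest with 24 non-hydrogen atoms, the corrections centre on a median of -3.8 kcal/mol, with four in five between -5.0 kcal/mol and -2.4 kcal/mol; without a class to go by, the estimate is the electronic reaction energy less 3.8 kcal/mol, give or take 1.4 kcal/mol. In this one class 274 steps are counted: median correction -5.2 kcal/mol, four fifths of them between -5.4 kcal/mol and -4.8 kcal/mol; this step's own correction lies over that range. The class's rule gives a further step's reaction energy with zero-point energy as its electronic reaction energy less 5.2 kcal/mol, give or take 0.4 kcal/mol, that range's farthest reach from its median; the two margins come from how far the corrections scatter; the error of the level itself is in neither. Worked on this step, the rule by the count of molecules gives 16.9 kcal/mol; computed: 16.1 kcal/mol; 0.8 kcal/mol apart, inside the count's margin of 1.4 kcal/mol. Worked with the class's median, 20.7 kcal/mol less 5.2 kcal/mol comes to 15.5 kcal/mol, 0.6 kcal/mol from the computed 16.1 kcal/mol, outside the class's margin of 0.4 kcal/mol; here the class's rule comes nearer.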